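What could the forecaster see? Structures. The bonds that change. The level and the medium. What could it not see? Any number of the calculation. I begin with the reaction as drawn: `c1c(Cl)cc2c(c1)c(NCCC[N:1]([C@@H](c1ccccc1)c1[nH]nnn1)CCC[CH2:9][Br:2])ccn2>>[CH2:9]1CCC[N+:1]1(CCCNc1ccnc2cc(ccc12)Cl)[C@@H](c1ccccc1)c1[nH]nnn1.[Br-:2]`.

In kind, the step is a displacement of bromide by an amine of the same chain, which closes a ring.

N1 has three carbon neighbours. One chain runs to the amine on the quinoline. A four-carbon chain ends in C9, and C9 carries Br2. The third neighbour bears a phenyl ring and a tetrazole ring. N1-C9 forms. C9-Br2 breaks. The reactant is neutral. The products are a cation with a five-membered ring and a bromide anion.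

Now the forecaster's reasoning. The forecaster reasoned that separating charges in the gas phase should be costly. The forecaster judged that the groups on N1 should hinder attack. It thought the tetrazole should also weaken the nucleophilicity of N1. The forecaster expected the short tether to bend the line through nitrogen, carbon and bromine somewhat. The forecaster expected the tetrazole proton and the secondary amine proton to reach the departing bromide. It reasoned that this internal help should bring the barrier well below that of a bare amine and alkyl bromide in the gas phase. It assumed that the gain should appear mainly at the saddle point. The forecaster then judged the barrier from these competing effects. The forecaster expected C9-Br2 to be greatly stretched at the saddle point because charge separation is costly. It expected N1-C9 to be fairly advanced there, though the groups on N1 and the ring constraint should keep it somewhat longer than a normal bond.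

Now the calculation. A neural network potential named OrbMol v2 supplied both geometries and energies. For the numbers below, counting starts at the starting minimum, in gas-phase electronic energy.

How high is the climb? The calculation shows a 27.0 kcal/mol barrier. The blind guess of 25.0 kcal/mol for the barrier ended up 2.0 kcal/mol too low. Next comes a -11.0 kcal/mol reaction energy, between the path's two minima, the products lying together as an ion pair. The path began from one initial conformer.

How far have the two bonds changed? Here bond orders are Wiberg values, computed with GFN2-xTB. The saddle point shows a bond order of 0.29 for N1-C9 in the transition structure and a bond order of 0.59 for C9-Br2.

I move to the lengths, with C9-Br2. The reactant has C9-Br2 at 1.95 Å at the path's start. Then comes C9-Br2 at 2.45 Å at the saddle. The forecast of 2.52 Å for C9-Br2 turned out 0.07 Å too long.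

I turn to N1-C9. I note N1-C9 of length 1.54 Å at the product end of the path. Beside it I set N1-C9 at 2.06 Å in the transition structure. The forecast of 2.10 Å for N1-C9 turned out 0.04 Å too long. The potential was built to copy ωB97M-V with def2-TZVPD.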